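Notes to self on one step. The forecaster saw the structures, the bonds that change, the level, the medium and what was asked. It saw no number from the calculation.

Here partner A is `O=[C:3]=[CH:1]Cl`, which bears C1 and C3, and partner B is `COC(C[CH:5]=[O:8])OC`, which bears C5 and O8. In partner A, C1 carries the chlorine and is double-bonded to C3, and C3 is double-bonded to its own oxygen. In partner B, C5 is the aldehyde carbon, double-bonded to O8, and a methylene links it to the carbon with the two methoxy groups. The product as drawn holds a four-membered ring with one oxygen in it. The new bonds are C1-C5 and C3-O8. C1-C3 drops to a single bond, and so does C5-O8.

The forecaster reasoned that C3 should be the electrophilic atom of partner A and that C1 should be its nucleophilic one. It expected O8 to attack C3 while C1 and C5 closed the ring in the same motion. The forecaster thought the chlorine on C1 should make partner A as a whole more electrophilic. It also reasoned that the chlorine should dampen the nucleophilic character of C1. The carbon-oxygen bond should therefore be the more advanced one, and the carbon-carbon bond should stay considerably longer. The forecaster guessed one definite length for each new bond on that picture. For the height, the forecaster argued that the step should be demanding with no Lewis acid to activate the carbonyl. It expected the orbital approach to be awkward and the carbonyl oxygen to be a weak nucleophile. The forecaster judged that the transition state should be central, roughly midway in its development.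

Now the calculation. It locates a saddle point with a single imaginary frequency of 362i cm-1, and along the path the bonds change in one stage.

Next, energies. Unless something else is named, an energy here is an electronic energy at ωB97M-V/def2-TZVP on geometries from B3LYP-D3(BJ)/def2-SVP in the gas phase, and a barrier is counted from the separated molecules. The opening energy question is what it costs to reshape each partner, and here the electronic distortion energy of partner B at B3LYP-D3(BJ)/def2-SVP in the gas phase, 6.8 kcal/mol, is smaller than that of partner A, 20.4 kcal/mol. Against those costs stands the attraction of the distorted pair, and the 20.4 kcal/mol of electronic energy to distort partner A, the 6.8 kcal/mol of electronic energy to distort partner B and the electronic interaction energy of -13.4 kcal/mol between them add up to the barrier of 13.8 kcal/mol in electronic energy above the separated molecules at B3LYP-D3(BJ)/def2-SVP in the gas phase. In the calculation the reference height of the step is a barrier of 19.0 kcal/mol in electronic energy above the separated molecules at ωB97M-V/def2-TZVP//B3LYP-D3(BJ)/def2-SVP in the gas phase. The blind forecast of 32.0 kcal/mol for the barrier in electronic energy above the separated molecules at ωB97M-V/def2-TZVP//B3LYP-D3(BJ)/def2-SVP in the gas phase came out 13.0 kcal/mol too high. Across the whole step the calculation has a reaction energy of -38.6 kcal/mol in electronic energy between the separate, relaxed molecules of the two sides at ωB97M-V/def2-TZVP//B3LYP-D3(BJ)/def2-SVP in the gas phase.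

On to the geometry of the ring being closed. The optimised structure has a C1-C5 distance of 2.45 Å at the transition state. The forecast of 2.30 Å for C1-C5 came out 0.15 Å too short, which counts as a hit. The same structure also holds a C3-O8 distance of 1.70 Å. The forecast of 1.90 Å for C3-O8 came out 0.20 Å too long. For scale, the finished ring comes with a C1-C5 distance of 1.55 Å at the product end of the path and a C3-O8 distance of 1.36 Å.

Electrons come next. Charges are IAO charges and bond orders are Wiberg bond orders in the IAO basis, at B3LYP-D3(BJ)/def2-SVP. Among the frontier orbitals, the gap from the HOMO of partner A to the LUMO of partner B at B3LYP-D3(BJ)/def2-SVP, 5.7 eV, is larger than the gap from the HOMO of partner B to the LUMO of partner A at B3LYP-D3(BJ)/def2-SVP, 4.7 eV. On the charge passing between the molecules, partner B has given up 0.11 e of charge at the transition state, and partner A has taken up 0.11 e of charge at the transition state. Atom by atom, O8 goes from a charge of -0.40 e on O8 at the reactant end of the path to a charge of -0.35 e on O8 at the transition state. C5 goes from a charge of 0.28 e on C5 at the reactant end of the path to a charge of 0.25 e on C5 at the transition state.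

What do the bonds themselves look like at the saddle point? In the ring-closing pair, the bond order of C3-O8 at the transition state, 0.51, is larger than that of C1-C5, 0.24. Beside that pair stand a bond order of 1.38 for C1-C3 at the transition state and a bond order of 1.42 for C5-O8.

How far have the new bonds come? C1-C5 has covered 25% of the way to its product bond order, and C3-O8 has covered 47% of the way to its product bond order. On average the two forming bonds stand at 36% of their change in bond order, with a synchronicity of 0.69 at the transition state. The blind forecast that the transition state would be central does not hold: the saddle point is early.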